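The bonds to be made and broken can be read off the drawn reaction: `CO/[CH:6]=[CH:1]\[CH:2]=[CH2:5].N#C[C:8]#[CH:7]>>CO[C@@H:6]1[CH:1]=[CH:2][CH2:5][CH:7]=[C:8]1C#N`. The step drawn here, read from left to right, is a Diels-Alder reaction with an alkyne as the dienophile.

Two new bonds form, C5-C7 and C6-C8. No bond breaks outright: the other changes are changes of bond order, along the four-carbon chain and in the alkyne.

The four-carbon partner is a diene with the chain C6, C1, C2, C5. A double bond joins C6 and C1, a single bond joins C1 and C2, and a second double bond joins C2 and C5. C5 is a bare methylene end. C6 bears one hydrogen and a methoxy group, and as drawn the oxygen stands cis to C2 across the double bond. C1 and C2 each bear one hydrogen and no other group.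

The other partner is cyanoacetylene, with a triple bond between C7 and C8. C7 bears one hydrogen and C8 bears the cyano group.

The methylene end C5 bonds to C7, the alkyne carbon with the hydrogen. C6 bonds to C8, which joins the carbon with the methoxy group to the carbon with the cyano group. In the diene, C1-C6 drops to a single bond, C2-C5 drops to a single bond, and C1-C2 rises to a double bond. In the alkyne, C7-C8 drops to a double bond. The carbon-nitrogen triple bond of the cyano group and the methoxy group are drawn unchanged on both sides.

The product is a six-membered carbon ring with its double bonds at C1-C2 and C7-C8. The methoxy and cyano groups stand on the neighbouring ring carbons C6 and C8. C5 is now a ring methylene joined to C2 and C7, and C6 is a stereocentre, drawn as one hand.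

In this class two molecules meet at the saddle point; level, geometries and harmonic frequencies: B3LYP-D3(BJ)/def2-SVP; ideal gases, 298.15 K, 1 atm each; barriers count from the separated molecules. The Gibbs free energy of activation is the electronic barrier plus the changes in zero-point energy and thermal enthalpy, plus the entropy term, which is minus the temperature times the change in entropy. The barrier goes from 11.8 kcal/mol in electronic energy to 25.0 kcal/mol in free energy: by +13.2 kcal/mol. The entropy term alone comes to +12.8 kcal/mol: at the saddle point two molecules move as one unit, and free motion has turned into vibration. Four in five of 78 counted reactions of the class show a correction from +11.3 kcal/mol to +12.6 kcal/mol, median +12.2 kcal/mol; here it lies over that range. For a further reaction of the class: its electronic barrier plus 12.2 kcal/mol, margin 0.9 kcal/mol: enough in at least four of five counted reactions. Here: 11.8 kcal/mol plus 12.2 kcal/mol makes 24.0 kcal/mol, against 25.0 kcal/mol computed: 1.0 kcal/mol apart, outside the margin. B3LYP-D3(BJ)/def2-SVP puts this step's electronic barrier too low: on the same geometries ωB97M-V/def2-TZVP gives 19.5 kcal/mol.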